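So, colleagues, let us begin with what the forecaster had on its page: the structures, the bonds that change, the level, the medium and the question. What it could not see was any number of the calculation: no length, no bond order, no energy.

We put the step on the board: `C[BH-:6](C)[N+:8](C1OCCO1)=[CH2:2]>>C[B:6](C)[N:8](C1OCCO1)[CH3:2]`. As drawn, from left to right, this step is a hydride shift from boron to carbon in the Lewis adduct of a borane and an imine. The step starts from the Lewis adduct of the borane and the imine, and the B-N bond stays; this calculation treats that adduct alone, in the gas phase.

Let us read the left side atom by atom. B6 carries two methyl groups and H6, and it has a formal negative charge. Its neighbour N8 has a formal positive charge. N8 bears a dioxolanyl group and is doubly bonded to C2, a methylene end. That dioxolanyl group is a ring of five atoms with two oxygens. On the right side the former H6 is bonded to C2, which is now a methyl group on N8. B6 has lost its hydrogen and keeps its two methyl groups and its link to N8, and neither atom has a formal charge. So H6-C2 forms, B6-H6 breaks and C2-N8 drops to a single bond.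

With that on the page, the forecaster reasoned that H6 was hydridic and that C2 was strongly electrophilic. It pictured H6 moving from B6 to C2 across the boron-nitrogen bond through a cyclic transition state. It expected a large driving force, with the charge separation gone and a weak boron-hydrogen bond traded for a strong carbon-hydrogen bond. The forecaster thought that the two methyl groups on boron and the oxygens of the dioxolanyl group would both lower the barrier. The forecaster judged that bending the hydrogen toward C2 would be the main cost of the climb and that the transfer itself would be easy. From the driving force and that ease, the forecaster expected an early transition state. B6-H6 should be stretched only modestly there, and H6-C2 should still be long.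

We leave the reasoning there and turn to the calculation. What lies between the two ends? The path has a single stage, and its saddle point has a single imaginary frequency of 378i cm-1.

Take the bond that is lost. We start from B6-H6 measuring 1.23 Å at the reactant end of the path, and then comes B6-H6 measuring 1.27 Å at the transition state. The forecast of 1.36 Å for B6-H6 was 0.09 Å too long, which counts as a hit.

Now the bond that forms. On the product side we write down H6-C2 measuring 1.10 Å at the product end of the path. Back at the saddle point we find H6-C2 measuring 1.97 Å at the transition state. The forecast of 1.45 Å for H6-C2 was 0.52 Å too short. Of the stretching of the two forming and breaking bonds in the imaginary mode, H6-C2 makes up 98%.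

How far has each bond come at the saddle point? Bond orders are Wiberg bond orders in the IAO basis and charges are IAO charges, at B3LYP-D3(BJ)/def2-SVP. On the board we add a bond order of 0.10 for H6-C2 at the transition state and a bond order of 0.78 for B6-H6. Around N8 the calculation has a bond order of 1.55 for C2-N8 and a bond order of 0.59 for B6-N8. H6-C2 has covered 10% of the way to its product bond order, and B6-H6 has covered 18% of the way to its product bond order. On average the two forming and breaking bonds stand at 14% of their change in bond order. The blind forecast that the transition state would be early holds: the saddle point is early.

That leaves the energies, and we fix our convention for them: the level is ωB97M-V/def2-TZVP//B3LYP-D3(BJ)/def2-SVP in the gas phase and the energies are given in free energy (harmonic, 1 atm), unless something else is named; a barrier is counted from the minimum at the reactant end of the path. Across the step as a whole the calculation gives a reaction energy of -40.7 kcal/mol in free energy (harmonic, 1 atm) between the minima at the two ends of the path at ωB97M-V/def2-TZVP//B3LYP-D3(BJ)/def2-SVP in the gas phase. And how high is the climb? With the saddle point and the minima on both sides kept as optimised at B3LYP-D3(BJ)/def2-SVP, the barrier in free energy (harmonic, 1 atm) above the minimum at the reactant end of the path in the gas phase comes to 22.9 kcal/mol at B3LYP-D3(BJ)/def2-SVP, 22.4 kcal/mol at B3LYP/6-31G(d), 20.8 kcal/mol at PBE0-D3(BJ)/def2-TZVP, 22.8 kcal/mol at ωB97X-D/6-311+G(d,p) and 22.2 kcal/mol at ωB97M-V/def2-TZVP. The blind forecast of 11.0 kcal/mol for the barrier in free energy (harmonic, 1 atm) above the minimum at the reactant end of the path at ωB97M-V/def2-TZVP//B3LYP-D3(BJ)/def2-SVP in the gas phase was 11.2 kcal/mol too low.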